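In `CS(=O)(=O)/[CH:9]=[CH:4]/[CH:6]=[CH2:1].CCOC(=O)[C:7]#[CH:2]>>CCOC(=O)[C:7]1=[CH:2][CH2:1][CH:6]=[CH:4][C@H:9]1S(C)(=O)=O`, the methylsulfonyl group sits on C9, one end of the four-carbon chain that runs through C4 and C6 to C1, and C1 is a methylene end that carries no substituent. On the alkyne, the ethyl ester group sits on C7, while C2 carries only hydrogen. The bonds that must form are C1-C2 and C9-C7, so a ring of six carbon atoms closes, with the methylsulfonyl group on C9. In the drawn product, C6-C4 rises to a double bond, C1-C6 drops to a single bond, C4-C9 drops to a single bond and C2-C7 drops to a double bond. The step drawn here, read from left to right, is a Diels-Alder reaction with an alkyne as the dienophile. Turning an acyl group about its bond to the alkyne carbon can give more than one saddle point, and only one of them is given here, so its barrier is not shown to be the lowest; in a check of twelve reactions of ester and ketone alkynes (b3lyp-d3bj with def2-svp, three starts each, one group turned) two or three were found, the next about as high as the lowest on ten.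

How high is the barrier of this step? What number does that word stand for once the kind of energy, the level and the medium are changed? And where does the step end? The level is ωB97M-V/def2-TZVP//B3LYP-D3(BJ)/def2-SVP in the gas phase, the energies are given in electronic energy and a barrier is counted from the separated molecules, unless something else is named. The reference value for the step is an 18.6 kcal/mol barrier above the separated molecules, in electronic energy at ωB97M-V/def2-TZVP//B3LYP-D3(BJ)/def2-SVP in the gas phase.

Zero-point energy enters next, with a 19.8 kcal/mol barrier above the separated molecules, in electronic energy with zero-point energy at ωB97M-V/def2-TZVP//B3LYP-D3(BJ)/def2-SVP in the gas phase. Enthalpy comes after it, with a 19.2 kcal/mol barrier above the separated molecules, in enthalpy at ωB97M-V/def2-TZVP//B3LYP-D3(BJ)/def2-SVP in the gas phase. The quantity that enters the rate constant in transition-state theory is the difference between the saddle point and the reactants in their chosen standard state at a given temperature, thermal terms included. For this saddle point, the calculation arrives at a 33.8 kcal/mol barrier above the separated molecules, in free energy (harmonic, 1 atm) at ωB97M-V/def2-TZVP//B3LYP-D3(BJ)/def2-SVP in the gas phase. The treatment of the low modes comes into play with a 34.4 kcal/mol barrier above the separated molecules, in free energy (low modes after Grimme, 1 atm) at ωB97M-V/def2-TZVP//B3LYP-D3(BJ)/def2-SVP in the gas phase. The standard state is the remaining choice of this kind, and the two values that carry it are a 31.9 kcal/mol barrier above the separated molecules, in free energy (harmonic, 1 M) at ωB97M-V/def2-TZVP//B3LYP-D3(BJ)/def2-SVP in the gas phase and a 32.5 kcal/mol barrier above the separated molecules, in free energy (low modes after Grimme, 1 M) at ωB97M-V/def2-TZVP//B3LYP-D3(BJ)/def2-SVP in the gas phase.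

What happens when the geometries stay fixed and the energy is evaluated at other levels? Side by side, the barrier in electronic energy above the separated molecules in the gas phase, always with the saddle point and the minima on both sides as optimised at B3LYP-D3(BJ)/def2-SVP, comes to 8.9 kcal/mol at B3LYP-D3(BJ)/def2-SVP, 14.9 kcal/mol at B3LYP-D3(BJ)/def2-TZVP, 15.4 kcal/mol at M06-2X/6-311+G(d,p), 17.9 kcal/mol at ωB97X-D/6-311+G(d,p) and 18.6 kcal/mol at ωB97M-V/def2-TZVP. Each of these can also be set against the level of the geometry itself. In one such comparison, set against B3LYP-D3(BJ)/def2-SVP, B3LYP-D3(BJ)/def2-TZVP//B3LYP-D3(BJ)/def2-SVP raises the barrier, counted from the separated molecules, by 6.0 kcal/mol; both barriers are in electronic energy in the gas phase. In a second, set against B3LYP-D3(BJ)/def2-SVP, M06-2X/6-311+G(d,p)//B3LYP-D3(BJ)/def2-SVP raises the barrier, counted from the separated molecules, by 6.5 kcal/mol; both barriers are in electronic energy in the gas phase. In a third, set against B3LYP-D3(BJ)/def2-SVP, ωB97X-D/6-311+G(d,p)//B3LYP-D3(BJ)/def2-SVP raises the barrier, counted from the separated molecules, by 9.0 kcal/mol; both barriers are in electronic energy in the gas phase.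

A continuum medium is the remaining change. For toluene, at B3LYP-D3(BJ)/def2-SVP, in electronic energy, a conductor-like polarizable continuum model of toluene in place of the gas phase raises the barrier, counted from the separated molecules, by 1.7 kcal/mol, and at B3LYP-D3(BJ)/def2-SVP, in electronic energy, the SMD (solvation model based on density) continuum model of toluene in place of the gas phase raises the barrier, counted from the separated molecules, by 1.5 kcal/mol. For acetonitrile, at B3LYP-D3(BJ)/def2-SVP, in electronic energy, a conductor-like polarizable continuum model of acetonitrile in place of the gas phase raises the barrier, counted from the separated molecules, by 2.8 kcal/mol, and at B3LYP-D3(BJ)/def2-SVP, in electronic energy, the SMD (solvation model based on density) continuum model of acetonitrile in place of the gas phase raises the barrier, counted from the separated molecules, by 2.1 kcal/mol.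

The path ends with a reaction energy of -65.7 kcal/mol between the minima at the two ends of the path, in electronic energy at ωB97M-V/def2-TZVP//B3LYP-D3(BJ)/def2-SVP in the gas phase. The step shows a reaction energy of -69.1 kcal/mol between the minima at the two ends of the path, in electronic energy at B3LYP-D3(BJ)/def2-SVP in the gas phase.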